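What has to be made in `c1csc([C:1]#[N+:8][O-:3])c1.CCS(=O)(=O)[C:6]#[N:2]>>CCS(=O)(=O)[c:6]1[o:3][n:8][c:1](-c2cccs2)[n:2]1`? Two new bonds, C1-N2 and O3-C6, while no bond is drawn as breaking outright. As drawn, from left to right, this step is a 1,3-dipolar cycloaddition of a nitrile oxide to a cyano group. Partner A is `[O-:3][N+:8]#[C:1]c1cccs1`, which bears C1, O3 and N8, and partner B is `CCS(=O)(=O)[C:6]#[N:2]`, which bears N2 and C6. C1 carries the thiophene ring and C6 carries the ethylsulfonyl group, so both new bonds form at substituted atoms. The product ring holds O3, N8, C1, N2 and C6, and C1-N8 and N2-C6, both drawn as triple bonds in the reactants, end up inside it.

Three things need checking before anything can be said about the climb. Is there an intermediate on the way? How far have the bonds come at the saddle point? And what does the step cost? On the first, along the path the bonds change in one stage.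

The reacting atoms form a ring of five at the transition state, which has 2.07 Å for C1-N2 and 2.17 Å for O3-C6 at the transition state. For comparison, the product end has a C1-N2 distance of 1.39 Å at the product end of the path and an O3-C6 distance of 1.34 Å. Distances alone leave progress open, and a sceptic wants bond orders as well. Charges are IAO charges and bond orders are Wiberg bond orders in the IAO basis, at B3LYP-D3(BJ)/def2-SVP. The saddle point has C1-N2 with a bond order of 0.30 at the transition state and O3-C6 with a bond order of 0.24. What of the bonds already present in the partners? Here the calculation finds N8-O3 with a bond order of 1.33, C1-N8 with a bond order of 2.08 and N2-C6 with a bond order of 2.59. How far along is the step as a whole? The two forming bonds have made 23% of their change in bond order on average, and C1-N2 and O3-C6 are about equally far along at the transition state. This is an early transition state.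

Which partner gives electrons? Partner A has given up 0.06 e of charge at the transition state, and partner B has taken up 0.06 e of charge at the transition state. Which pairing of frontier orbitals has the narrower gap? The gap from the HOMO of partner A to the LUMO of partner B at B3LYP-D3(BJ)/def2-SVP, 5.1 eV, is smaller than the gap from the HOMO of partner B to the LUMO of partner A at B3LYP-D3(BJ)/def2-SVP, 7.4 eV.

Energies come next. The setting, unless another is named: electronic energy, ωB97M-V/def2-TZVP//B3LYP-D3(BJ)/def2-SVP, the gas phase, with a barrier measured from the complex of the two partners. What does it cost to bend each partner into shape? The electronic distortion energy of partner B at B3LYP-D3(BJ)/def2-SVP in the gas phase, 3.8 kcal/mol, is smaller than that of partner A, 21.6 kcal/mol. What comes back once the bent partners meet? The two show an electronic interaction energy of -20.6 kcal/mol between the two distorted partners at the transition state at B3LYP-D3(BJ)/def2-SVP in the gas phase. How high, then, is the step itself? It demands a barrier of 17.4 kcal/mol at ωB97M-V/def2-TZVP//B3LYP-D3(BJ)/def2-SVP in the gas phase, in electronic energy, above the complex of the two partners. And where does it end? The path closes with a reaction energy of -53.4 kcal/mol at ωB97M-V/def2-TZVP//B3LYP-D3(BJ)/def2-SVP in the gas phase, in electronic energy, between the minima at the two ends of the path.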